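`C[Si](C)(C)/[C:8]([CH3:9])=[CH:4]/[CH:7]=[O:6]`

Two groups sit on C8 of the alkene in the reaction `C[Si](C)(C)/[C:8]([CH3:9])=[CH:4]/[CH:7]=[O:6]>>C[Si](C)(C)[C:8](=[CH2:9])/[CH:4]=[CH:7]\[OH:6]`: a trimethylsilyl group and the methyl group of C9, whose three hydrogens include H9. As drawn, from left to right, this step is a [1,5] sigmatropic shift of hydrogen from a methyl group, cis to the carbonyl group, to the oxygen of an enone or enal, giving a dienol. The reactant `[CH3:9]/[C:8](=[CH:4]\[CH:7]=[O:6])[Si](C)(C)C` is an enal in which C4, bearing one hydrogen, joins C8 to the aldehyde carbon C7, and O6 is the carbonyl oxygen. The product `[CH2:9]=[C:8](/[CH:4]=[CH:7]\[OH:6])[Si](C)(C)C` is a dienol whose hydroxyl group stands on C7. H9 passes from C9 to O6: the H9-O6 bond is new on the product side, and the H9-C9 bond is gone. C9-C8 rises to a double bond, and C9 becomes a terminal methylene carbon with two hydrogens. C4-C7 rises to a double bond. C8-C4 drops to a single bond, and C7-O6 drops to a single bond. The two levels differ in how the energy is computed, not in the structures: the geometries are those of B3LYP-D3(BJ)/def2-SVP; a reaction energy is the difference between the reactant and the product, each at its lowest located minimum; electronic energies in the gas phase are used throughout. From M06-2X/def2-TZVP to ωB97M-V/def2-TZVP this step's reaction energy goes from 6.2 kcal/mol to 8.0 kcal/mol: the reaction energy shifts by +1.8 kcal/mol. Within the class, over 153 counted steps, the same change of level shifts the reaction energy by +1.8 kcal/mol in the median, by +1.5 kcal/mol to +2.0 kcal/mol in eight of ten; this step, one of those counted, lies inside that span. Given a further step of the class, add 1.8 kcal/mol to the value at M06-2X/def2-TZVP, and the result estimates that step's reaction energy at ωB97M-V/def2-TZVP, allowing 0.3 kcal/mol, that span's farthest reach from its median; what the margin covers is the shift's spread among the counted steps, not the error of either level. Worked on this step, 6.2 kcal/mol plus 1.8 kcal/mol makes 8.0 kcal/mol: the value at ωB97M-V/def2-TZVP, to the tenth.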